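In `C[S@@:5](=O)[O:3][CH2:4][C:8](C=O)=[CH2:7]>>C[S:5](=O)([CH2:7][C:8](C=O)=[CH2:4])=[O:3]`, the bond C7-S5 has to be made and the bond C4-O3 has to be broken. As drawn, from left to right, this step is a [2,3] rearrangement of an allyl sulfinate to an allyl sulfone. The reactant, `[CH2:7]=[C:8](C=O)[CH2:4][O:3][S@@:5](C)=O`, is a methyl sulfinate: S5 carries a methyl group and a doubly bonded oxygen, is drawn with a defined configuration, and is singly bonded to O3. O3 is attached to the methylene carbon C4, and C4 to C8. C8 bears a formyl group and is doubly bonded to the methylene end C7. The product, `[CH2:4]=[C:8](C=O)[CH2:7][S:5](C)(=O)=[O:3]`, is a methyl sulfone: S5 carries two doubly bonded oxygens, a methyl group and C7, and no configuration is drawn there. O3-S5 rises to a double bond. On the carbon side, C7-C8 drops to a single bond and C8-C4 rises to a double bond, and C4 is the methylene end of the product. The comparison is of electronic energies in the gas phase; both levels are run on one set of geometries, from B3LYP-D3(BJ)/def2-SVP; each reaction energy is taken between the reactant and the product, each at its lowest located minimum. This step's reaction energy is 1.1 kcal/mol at B3LYP-D3(BJ)/def2-SVP and -13.6 kcal/mol at B3LYP-D3(BJ)/def2-TZVP; the shift is -14.7 kcal/mol; so the reaction energy changes sign with the level. Among the 98 steps counted for this class, shifts run from -15.4 kcal/mol to -12.7 kcal/mol in eight cases of ten, with a median of -14.5 kcal/mol; this step is among those counted and lies inside that span. With a further step of this class in hand, the estimate of the reaction energy at B3LYP-D3(BJ)/def2-TZVP is the value at B3LYP-D3(BJ)/def2-SVP less 14.5 kcal/mol, give or take 1.8 kcal/mol, as far as that span reaches from the median; the margin is on the shift between the two levels alone, not on how accurate either level is. On this step: 1.1 kcal/mol less 14.5 kcal/mol gives -13.4 kcal/mol; at B3LYP-D3(BJ)/def2-TZVP the calculation gives -13.6 kcal/mol, 0.2 kcal/mol away, inside the margin; if the 14.5 kcal/mol is left out, the gap comes to 14.7 kcal/mol.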